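I start from what is drawn: `CC(=O)N(C)c1ccc(/[N:8]=[C:1](\C)[N:4]=[N+:7]=[N-:3])cc1>>CC(=O)N(C)c1ccc(-[n:8]2[c:1](C)[n:4][n:7][n:3]2)cc1`. On the left, N8 carries a benzene ring and is double-bonded to C1. C1 carries a methyl group and the chain N4, N7, N3. That chain is an azide group, with a formal positive charge on N7 and a formal negative charge on N3. Opposite N8 on the benzene ring sits an amide nitrogen with a methyl group and an acetyl group. That group stays untouched from left to right. On the right, the chain and the N8-C1 unit have become a five-membered ring of four nitrogens and one carbon. As drawn, from left to right, this step is an azide-tetrazole ring closure.

N8 and N3 are unbonded on the left and bonded on the right, so N8-N3 forms. That new bond is the one I can read straight off the drawing.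

Now the geometry. The saddle point and the minima on both sides were optimised at B3LYP-D3(BJ)/def2-SVP, in gas phase. Every other level here is a single point on those geometries. I have three questions. How high is the barrier at the geometry's own level? What does each single point give? How far does each one stand from the geometry's own level?

What follows is electronic energy at B3LYP-D3(BJ)/def2-SVP in the gas phase wherever nothing else is named, with each barrier counted from the minimum at the reactant end of the path. I begin with the optimised structures themselves, where the step has a 14.4 kcal/mol barrier in electronic energy above the minimum at the reactant end of the path at B3LYP-D3(BJ)/def2-SVP in the gas phase. The first single point brings a 15.2 kcal/mol barrier in electronic energy above the minimum at the reactant end of the path at B3LYP/def2-SVP//B3LYP-D3(BJ)/def2-SVP in the gas phase. The second comes to a 15.8 kcal/mol barrier in electronic energy above the minimum at the reactant end of the path at M06-2X/6-31G(d)//B3LYP-D3(BJ)/def2-SVP in the gas phase. The third arrives at a 16.9 kcal/mol barrier in electronic energy above the minimum at the reactant end of the path at M06-2X/6-311+G(d,p)//B3LYP-D3(BJ)/def2-SVP in the gas phase.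

Next I look at the two ends of the path, taking the levels in that order again. The optimised minima are separated by a reaction energy of -11.0 kcal/mol in electronic energy between the minima at the two ends of the path at B3LYP-D3(BJ)/def2-SVP in the gas phase. The first single point brings a reaction energy of -10.1 kcal/mol in electronic energy between the minima at the two ends of the path at B3LYP/def2-SVP//B3LYP-D3(BJ)/def2-SVP in the gas phase. The second comes to a reaction energy of -18.3 kcal/mol in electronic energy between the minima at the two ends of the path at M06-2X/6-31G(d)//B3LYP-D3(BJ)/def2-SVP in the gas phase. The third arrives at a reaction energy of -15.2 kcal/mol in electronic energy between the minima at the two ends of the path at M06-2X/6-311+G(d,p)//B3LYP-D3(BJ)/def2-SVP in the gas phase.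

That leaves my last question, the distance of each barrier from the geometry's own level. I keep the order. Set against B3LYP-D3(BJ)/def2-SVP, B3LYP/def2-SVP//B3LYP-D3(BJ)/def2-SVP moves the barrier, counted from the minimum at the reactant end of the path, by 0.7 kcal/mol, which counts as about the same, both in electronic energy in the gas phase. Set against B3LYP-D3(BJ)/def2-SVP, M06-2X/6-31G(d)//B3LYP-D3(BJ)/def2-SVP raises the barrier, counted from the minimum at the reactant end of the path, by 1.4 kcal/mol, both in electronic energy in the gas phase. Set against B3LYP-D3(BJ)/def2-SVP, M06-2X/6-311+G(d,p)//B3LYP-D3(BJ)/def2-SVP raises the barrier, counted from the minimum at the reactant end of the path, by 2.5 kcal/mol, both in electronic energy in the gas phase.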